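`CCC/[CH:4]=[CH:1]/[CH2:3][N:7]=[N+:6]=[N-:5]`

As drawn, the azide group sits on C3, a methylene carbon next to the alkene, and the other end of the alkene, C4, carries a propyl chain and one hydrogen: `CCC/[CH:4]=[CH:1]/[CH2:3][N:7]=[N+:6]=[N-:5]>>CCC[C@@H:4]([CH:1]=[CH2:3])[N:5]=[N+:6]=[N-:7]`. The step drawn here, read from left to right, is a [3,3]-sigmatropic shift of an allylic azide (Winstein rearrangement).

The starting material is an open chain of six carbons with the azide on its end carbon, C3. C1, between C3 and C4, carries one hydrogen. The double bond joins C1 and C4 and is drawn trans, with C3 on one side and the propyl chain on the other. Neither alkene carbon bears a heteroatom, and the molecule has no ring and no functional group beyond the alkene and the azide. The azide is three nitrogens in a row: N7 is attached to C3, N6 in the centre has the formal plus charge, and N5 at the free end has the formal minus charge. Tracing the atoms gives the line N5, N6, N7, C3, C1, C4, and the two ends of that line are the atoms that become bonded.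

The N7-C3 bond breaks and the new N5-C4 bond forms. C3-C1 rises to a double bond, and C1-C4 drops to a single bond. Both links within the azide are drawn as double bonds on each side of the arrow, and the formal minus charge now stands on N7. The product, `[CH2:3]=[CH:1][C@H:4](CCC)[N:5]=[N+:6]=[N-:7]`, is new in having a vinyl group made of C1 and C3, with C3 as its terminal methylene. C4 now bears the azide through N5, the propyl chain, the vinyl group and one hydrogen, and it is a stereocentre, drawn as one configuration.

Both barriers are electronic energies in the gas phase, counted from the reactant at its lowest located minimum, on geometries from B3LYP-D3(BJ)/def2-SVP. The barrier of this step: 23.9 kcal/mol at B3LYP-D3(BJ)/def2-SVP; 21.9 kcal/mol at B3LYP-D3(BJ)/def2-TZVP; the move, -2.0 kcal/mol. Over 46 steps of the class, computed alike, that change has a median of -2.2 kcal/mol; its middle eight tenths run from -2.6 kcal/mol to -1.6 kcal/mol: this step lies inside that span. The barrier at B3LYP-D3(BJ)/def2-SVP with the class's median added came within 0.6 kcal/mol of the barrier at B3LYP-D3(BJ)/def2-TZVP in eight of ten or more of these steps: allow for as much on a next step of the class. This step's own sum, 21.7 kcal/mol, misses its barrier at B3LYP-D3(BJ)/def2-TZVP by 0.2 kcal/mol: within the allowance; without the median added the miss is 2.0 kcal/mol; this step is itself among the 46 steps counted.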